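The bonds to be made and broken stand in the labelled reaction `COc1ccccc1[C:8](=O)[O:3]/[CH:9]=[N:2]/C>>COc1ccccc1[C:8](=O)[N:2](C)[CH:9]=[O:3]`: N2-C8 forms and O3-C8 breaks. As drawn, from left to right, this step is a Mumm rearrangement. The left side is a single molecule, an acyl isoimide. Its C8 is a carbonyl carbon bonded to a benzene ring and, by a single bond, to O3. O3 is bonded in turn to C9, which carries one hydrogen and a double bond to N2, and N2 carries a methyl group. The atoms C8, O3, C9 and N2 make up a chain in that sequence, and the new bond joins its two ends. The ring has a methoxy group on the carbon next to the one that bears C8. The right side is also a single molecule, an imide, in which N2 is bonded to three carbons: C8, C9 and the methyl carbon. C8 passes from O3 to N2. In the drawing, C9-O3 rises to a double bond and C9-N2 drops to a single bond. C9 is a formyl carbon on the product side, with O3 as its carbonyl oxygen, and N2 stands between two carbonyl carbons, C8 and C9. Each reaction energy is taken between the reactant and the product, each at its lowest located minimum; all energies are electronic energies in the gas phase; both levels are run on one set of geometries, from B3LYP-D3(BJ)/def2-SVP. This step's reaction energy reads -20.3 kcal/mol at B3LYP-D3(BJ)/def2-SVP and -18.8 kcal/mol at ωB97M-V/def2-TZVP: the reaction energy shifts by +1.5 kcal/mol. Over 147 counted steps of this class, the shift has a median of +2.3 kcal/mol, eight of ten from +1.5 kcal/mol to +3.1 kcal/mol; among those counted, this step lies at the lower end of that span. Given a further step of the class, add 2.3 kcal/mol to its reaction energy at B3LYP-D3(BJ)/def2-SVP to estimate the one at ωB97M-V/def2-TZVP, allowing 0.8 kcal/mol (how far the span above reaches from its median); such a margin covers the move from one level to the other and says nothing of the error left at the second. Applied to this step, the rule turns -20.3 kcal/mol into -18.0 kcal/mol (plus 2.3 kcal/mol), where ωB97M-V/def2-TZVP gives -18.8 kcal/mol; 0.8 kcal/mol apart, inside the margin.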